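As drawn in `Fc1ccc([C:5]#[N+:4][CH2-:2])cc1.CC(=O)[C:9]#[CH:1]>>CC(=O)[C:9]1=[CH:1][C:5](c2ccc(F)cc2)=[N:4][CH2:2]1`, a para-fluorophenyl group sits on C5 and an acetyl group on C9, while C1 carries a hydrogen and C2 is a methylene end with two hydrogens. The fluorine stands on the aryl ring carbon para to the attachment at C5. C5 is the carbon of a carbon-nitrogen triple bond; its nitrogen N4 is drawn positive and is joined to C2, which is drawn negative. The atoms C5, N4 and C2 thus make a chain of three atoms, the nitrile ylide `[CH2-:2][N+:4]#[C:5]c1ccc(F)cc1`, with a carbon at each end. The second molecule, the ynone `[CH:1]#[C:9]C(C)=O`, has the carbon-carbon triple bond C1-C9. Its inner carbon C9 is joined directly to the carbonyl carbon of the acetyl group, and its terminal carbon C1 bears the hydrogen. The two ends of the chain meet the two ends of the triple bond: C5 joins C1, and C2 joins C9. Two new bonds thus form, C5-C1 and C2-C9, and C1-C9 drops to a double bond. The carbon-nitrogen triple bond of the chain becomes a double bond in the same step. Three atoms from one molecule and two from the other close the five-membered ring of `CC(=O)[C:9]1=[CH:1][C:5](c2ccc(F)cc2)=[N:4][CH2:2]1`. Read round that ring, the atoms run C2, N4, C5, C1, C9 and back to C2. C2 is now a saturated methylene between N4 and C9, so the acetyl group stands on the ring carbon next to it. The fluorophenyl group stands on the carbon of the ring's carbon-nitrogen double bond, and C1 lies between the two substituted carbons. How high is the barrier to this ring closure?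

No structure was relaxed in a solvent: each number there rests on single points at the gas-phase geometries and is set against the gas phase; energies are electronic, at B3LYP-D3(BJ)/def2-SVP, the barrier counted from the complex of the two partners; 0.5 kcal/mol or less counts as about the same. For this cycloaddition the calculation gives a barrier of 4.7 kcal/mol in the gas phase. Acetonitrile lowers the barrier by 2.6 kcal/mol in the conductor-like model and lowers it by 2.0 kcal/mol in SMD. Toluene lowers the barrier by 1.4 kcal/mol in the conductor-like model and lowers it by 0.8 kcal/mol in SMD. Of the two solvents in the conductor-like model, acetonitrile gives the lower barrier, by 1.2 kcal/mol. By charge is meant the IAO charge. The labelled atoms as drawn are the methylene carbon C2, the nitrogen N4 and the aryl-bearing carbon C5 of the ylide and the alkyne carbons C1 and C9 of the ynone; at them C5-C1 and C2-C9 form, and C1-C9 drops to a double bond. At the transition state the labelled atoms bear about as much charge, signs aside, as at the reactant end of the path. Take 100 steps computed alike whose labelled atoms bear about as much charge, signs aside, at the transition state: acetonitrile in the conductor-like model lowers the barrier in 51 of them, leaves it about the same in 33 and raises it in 16; this step is among the 51 with the lower barrier; in SMD acetonitrile lowers this step's barrier.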